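Two alcohols meet the same imine, `[CH2:3]=[N:2]C1CC1`, in which the cyclopropyl group sits on N2 and C3 is a methylene end. Drawn with labels, the 1,3-dioxolan-2-yl member is `C1COC([CH2:8][OH:6])O1.C1CC1[N:2]=[CH2:3]>>C1COC([CH:8]=[O:6])O1.C1CC1[NH:2][CH3:3]`. There C8 carries the hydroxyl O6-H6, the hydrogen H8 and a 1,3-dioxolan-2-yl group. The other alcohol, `[OH:6][CH2:8]c1ncco1`, has an oxazol-2-yl group on C8.

Which bonds must change? H8 leaves C8 for C3, so H8-C8 breaks and H8-C3 forms. H6 leaves O6 for N2, so O6-H6 breaks and H6-N2 forms. C8-O6 rises to a double bond and C3-N2 drops to a single bond. The group that varies stands on C8, an atom that loses a bond to H8.

What should that group do to the barrier? The forecaster reasoned that the barrier would respond mainly to how well the group on C8 supports the developing carbonyl. It thought the 1,3-dioxolan-2-yl group would act purely inductively and offer little help. The forecaster expected the oxazol-2-yl ring to conjugate with the forming carbon-oxygen double bond. It reasoned that this conjugation would lower the transition state. The forecaster expected the oxazol-2-yl member to have the lower barrier, and it guessed a figure for the gap.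

Unless the sentence names something else, read every energy as electronic energy at ωB97M-V/def2-TZVP on geometries from B3LYP-D3(BJ)/def2-SVP in the gas phase and every barrier as measured from the separated molecules. The blind forecast that the oxazol-2-yl member would have the lower barrier does not hold: the barrier in electronic energy above the separated molecules at ωB97M-V/def2-TZVP//B3LYP-D3(BJ)/def2-SVP in the gas phase for the 1,3-dioxolan-2-yl member, 29.7 kcal/mol, is lower than that for the oxazol-2-yl member, 31.6 kcal/mol. In the calculation, the barrier in electronic energy above the separated molecules at ωB97M-V/def2-TZVP//B3LYP-D3(BJ)/def2-SVP in the gas phase of the oxazol-2-yl member lies 1.9 kcal/mol above that of the 1,3-dioxolan-2-yl member. As for the size of that gap, the blind forecast of 2.5 kcal/mol for the gap by which the oxazol-2-yl member would lie below the other, both barriers taken in electronic energy above the separated molecules at ωB97M-V/def2-TZVP//B3LYP-D3(BJ)/def2-SVP in the gas phase, came out 4.4 kcal/mol too large.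

How far has each bond come at the transition state? The bond orders are of Wiberg's kind, in the IAO basis, at B3LYP-D3(BJ)/def2-SVP. The group stands on C8. The next bond to ask about is H8-C8, then H8-C3, then O6-H6 and H6-N2. The two members are about the same in the H8-C3 distance, the H6-N2 distance, the H8-C8 distance, the O6-H6 distance, the share of its change in bond order that H8-C3 has made, the share of its change in bond order that H6-N2 has made, the share of its change in bond order that H8-C8 has made and the share of its change in bond order that O6-H6 has made, all at the transition state.

Inside each member the bonds can be set against one another. H8-C8 and H8-C3 are about equally far along at the transition state of the 1,3-dioxolan-2-yl member. For the hydroxyl hydrogen, at the transition state of the 1,3-dioxolan-2-yl member, O6-H6 and H6-N2 are about equally far along. Across the two transferring hydrogens, H6-N2 is further along than H8-C8 at the transition state of the 1,3-dioxolan-2-yl member.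

Now the oxazol-2-yl member. At the transition state of the oxazol-2-yl member, H8-C8 and H8-C3 are about equally far along. On the side of H6, at the transition state of the oxazol-2-yl member, O6-H6 and H6-N2 are about equally far along. Between the two transfers, at the transition state of the oxazol-2-yl member, H6-N2 is further along than H8-C8.

Where on the path do the saddle points stand? The transition state is central in both members.

And where does the step end? The reaction energy in electronic energy between the separate, relaxed molecules of the two sides at ωB97M-V/def2-TZVP//B3LYP-D3(BJ)/def2-SVP in the gas phase for the 1,3-dioxolan-2-yl member, -0.3 kcal/mol, is higher than that for the oxazol-2-yl member, -4.0 kcal/mol.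

The barriers also have a second pair of values. The barrier in electronic energy above the separated molecules at B3LYP-D3(BJ)/def2-SVP in the gas phase for the 1,3-dioxolan-2-yl member, 18.8 kcal/mol, and that for the oxazol-2-yl member, 19.5 kcal/mol, are about the same.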